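Let us write down what has to be made and broken in `C/[C:3]([N:2]=[N+:5]=[N-:1])=[N:4]\c1ccoc1>>C[c:3]1[n:2][n:5][n:1][n:4]1-c1ccoc1`. Read along the chain N4, C3, N2, N5, N1: its two ends are the atoms that join. So N4-N1 forms, and that is the one new bond. N4 carries the furan ring, and N1 is the terminal nitrogen of the azide group, with its formal negative charge. On the carbon between them, N4-C3 drops to a single bond, while C3-N2 gains double-bond character; further along the chain, N2-N5 drops to a single bond. The methyl group stays on C3 and the furan ring stays on N4. The product as drawn has a five-membered ring of four nitrogens and one carbon, and the formal charges of the azide group are gone.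

The step drawn here, read from left to right, is an azide-tetrazole ring closure.

The saddle point and the minima on both sides come from an optimisation at B3LYP-D3(BJ)/def2-SVP, and every other level on our list is a single point on those geometries. We have two questions for the board. How high is the barrier at each level? And how far does each number differ from the one at the geometry's own level?

A word on the convention: the level is B3LYP-D3(BJ)/def2-SVP in the gas phase and the energies are given in electronic energy, unless something else is named; a barrier is counted from the minimum at the reactant end of the path.

We begin the column of barriers with a 14.3 kcal/mol barrier in electronic energy above the minimum at the reactant end of the path at B3LYP-D3(BJ)/def2-SVP in the gas phase. Beneath it we write a 15.0 kcal/mol barrier in electronic energy above the minimum at the reactant end of the path at B3LYP/def2-SVP//B3LYP-D3(BJ)/def2-SVP in the gas phase. Changing the basis set brings a 13.1 kcal/mol barrier in electronic energy above the minimum at the reactant end of the path at B3LYP/6-31G(d)//B3LYP-D3(BJ)/def2-SVP in the gas phase. Of the two remaining levels, one gives a 15.1 kcal/mol barrier in electronic energy above the minimum at the reactant end of the path at ωB97X-D/6-311+G(d,p)//B3LYP-D3(BJ)/def2-SVP in the gas phase. The other gives a 14.6 kcal/mol barrier in electronic energy above the minimum at the reactant end of the path at ωB97M-V/def2-TZVP//B3LYP-D3(BJ)/def2-SVP in the gas phase.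

Now the other end of the path, with the levels in the same sequence. The second column opens with a reaction energy of -11.3 kcal/mol in electronic energy between the minima at the two ends of the path at B3LYP-D3(BJ)/def2-SVP in the gas phase. Under that entry stands a reaction energy of -10.5 kcal/mol in electronic energy between the minima at the two ends of the path at B3LYP/def2-SVP//B3LYP-D3(BJ)/def2-SVP in the gas phase. The change of basis set brings a reaction energy of -13.7 kcal/mol in electronic energy between the minima at the two ends of the path at B3LYP/6-31G(d)//B3LYP-D3(BJ)/def2-SVP in the gas phase. The calculation then has a reaction energy of -16.8 kcal/mol in electronic energy between the minima at the two ends of the path at ωB97X-D/6-311+G(d,p)//B3LYP-D3(BJ)/def2-SVP in the gas phase. The column closes with a reaction energy of -18.4 kcal/mol in electronic energy between the minima at the two ends of the path at ωB97M-V/def2-TZVP//B3LYP-D3(BJ)/def2-SVP in the gas phase.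

That leaves the second question, and we go back to the column of barriers and take its lines one at a time. On the second line, set against B3LYP-D3(BJ)/def2-SVP, B3LYP/def2-SVP//B3LYP-D3(BJ)/def2-SVP moves the barrier, counted from the minimum at the reactant end of the path, by 0.8 kcal/mol, which counts as about the same, both in electronic energy in the gas phase. With the other basis set, set against B3LYP-D3(BJ)/def2-SVP, B3LYP/6-31G(d)//B3LYP-D3(BJ)/def2-SVP lowers the barrier, counted from the minimum at the reactant end of the path, by 1.2 kcal/mol, both in electronic energy in the gas phase (this shift includes the effect of dropping the dispersion correction). On the next line, set against B3LYP-D3(BJ)/def2-SVP, ωB97X-D/6-311+G(d,p)//B3LYP-D3(BJ)/def2-SVP moves the barrier, counted from the minimum at the reactant end of the path, by 0.8 kcal/mol, which counts as about the same, both in electronic energy in the gas phase. And on the bottom line, set against B3LYP-D3(BJ)/def2-SVP, ωB97M-V/def2-TZVP//B3LYP-D3(BJ)/def2-SVP moves the barrier, counted from the minimum at the reactant end of the path, by 0.3 kcal/mol, which counts as about the same, both in electronic energy in the gas phase.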